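Student: In `N[C:2](=O)[O:9]O.C[CH:7]=[CH2:8]>>C[C@@H:7]([C:2](N)=O)[CH2:8][O:9]O`, which bonds have to be made and broken, and how is the barrier of this step to be read?

Tutor: Two new bonds have to be made and one broken: C7-C2 forms, C8-O9 forms, C2-O9 breaks. A class here gathers steps in which the same bonds change; in this step a carbon-carbon bond forms, a carbon-oxygen bond forms, a carbon-oxygen bond breaks and a carbon-carbon double bond becomes a single bond; its fellow members are steps that start from two molecules, from a public data set, recomputed here. Of a structure only the changing bonds, and which of them have an atom in common, decide on membership; 10 non-hydrogen atoms is the largest member's size. Now the two molecules as drawn. One has a carbonyl carbon, C2, that carries an amino group, a doubly bonded oxygen and O9, and O9 is bonded in turn to a second oxygen that ends in a hydrogen. The other molecule is propene: C7 carries a methyl group and one hydrogen, C8 is the methylene end, and the two are joined by a double bond. In this step C7-C8 drops to a single bond. At the saddle point C2, O9, C8 and C7 are a ring of four reacting atoms. The product `C[C@H:7]([CH2:8][O:9]O)[C:2](N)=O` is new in its two bonds: C7 now bears the amide group of C2 as well as its methyl group and hydrogen, and the methylene carbon C8 now bears the hydroperoxy group of O9. C7 is a stereocentre in the drawn product. B3LYP-D3(BJ)/def2-SVP for energies, geometries and harmonic frequencies alike, ideal gases at 298.15 K and 1 atm each; in this class two molecules meet at the saddle point, and barriers count from the separated molecules. To the electronic barrier are added the changes in zero-point energy and thermal enthalpy and the entropy term, which is minus the temperature times the change in entropy. This step's barrier goes from 52.4 kcal/mol in electronic energy to 65.6 kcal/mol in free energy: by +13.2 kcal/mol. Taken alone the entropy term amounts to +13.2 kcal/mol; joining two freely moving molecules into one unit at the saddle point trades translation and rotation for vibration. In the 170 steps counted for this class the median correction is +12.6 kcal/mol, four in five from +9.8 kcal/mol to +14.2 kcal/mol; this step's correction lies inside that range. On a further step of the class add 12.6 kcal/mol to the electronic barrier and keep a margin of 2.8 kcal/mol: that held in at least four of five counted steps. This step's own sum, 65.0 kcal/mol, misses the computed 65.6 kcal/mol by 0.6 kcal/mol: inside the margin.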